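`C1C[N+:2]([O-:5])=[CH:6]C1.FC(F)(F)[C:3]#[N:7]`

Two bonds have to be made, C6-N7 and O5-C3, and none has to be broken in the reaction as drawn: `C1C[N+:2]([O-:5])=[CH:6]C1.FC(F)(F)[C:3]#[N:7]>>FC(F)(F)[C:3]1=[N:7][C@@H:6]2CCC[N:2]2[O:5]1`. The step drawn here, read from left to right, is a 1,3-dipolar cycloaddition of a nitrone to a nitrile. The nitrone on the left is a five-membered ring built from N2, C6 and three methylene carbons. N2 carries the formal positive charge and is double-bonded to C6, while O5, attached to N2, carries the formal negative charge. C6 bears one hydrogen. The nitrile partner is trifluoroacetonitrile, in which C3 holds the trifluoromethyl group and is triply bonded to N7, a terminal nitrogen. On the right stands a single bicyclic molecule with no formal charges. Its new five-membered ring contains O5, C3, N7, C6 and N2, and this ring shares one bond, C6-N2, with the ring of the three methylene carbons. C6-N2 drops to a single bond, and N7-C3 is a double bond in the product. C6 is now attached to N2, N7, a hydrogen and a methylene carbon, and it is a stereocentre with the configuration given in the drawing. Electronic energies in the gas phase are used throughout; by reaction energy is meant the difference between the separate, relaxed molecules of the two sides; the geometries come from B3LYP-D3(BJ)/def2-SVP and stay the same at both levels. This step's reaction energy reads -34.0 kcal/mol at M06-2X/def2-TZVP and -35.3 kcal/mol at ωB97M-V/def2-TZVP; that is a shift of -1.3 kcal/mol. Within the class, over 67 counted steps, the shift has its median at -1.9 kcal/mol; -2.5 kcal/mol to -1.3 kcal/mol holds eight of ten; among those counted, this step lies at the upper end of that span. For a further step of this class, the class's rule gives that step's reaction energy at ωB97M-V/def2-TZVP as the one at M06-2X/def2-TZVP less 1.9 kcal/mol, allowing 0.6 kcal/mol, that span's farthest reach from its median; what the margin covers is the shift's spread among the counted steps, not the error of either level. This step by the rule: -34.0 kcal/mol less 1.9 kcal/mol comes to -35.9 kcal/mol; the calculation at ωB97M-V/def2-TZVP has -35.3 kcal/mol, 0.6 kcal/mol away, inside the margin.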